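Which bonds have to be made and which broken in `O=[C:9]=[CH:2]/[CH:4]=[C:6](/c1cccc(Cl)c1)[CH:1]=[CH2:7]>>O=[C:9]1[CH2:7][CH:1]=[C:6](c2cccc(Cl)c2)[CH:4]=[CH:2]1`? As drawn, from left to right, this step is a six-electron ring closure of a dienylketene to a cyclohexa-2,4-dienone.

The one new bond is C9-C7; no atom leaves the molecule, and no two atoms joined on the left end up apart on the right. On the left stands an open chain. C9 is the ketene carbon, double-bonded to oxygen on one side and to C2 on the other. C2 carries one hydrogen and is singly bonded to C4, which also carries one hydrogen and is double-bonded to C6. C6 bears a meta-chlorophenyl group and is singly bonded to C1. C1 is double-bonded to C7, a methylene end with two hydrogens. On the right stands a six-membered ring of C9, C2, C4, C6, C1 and C7, a cyclic ketone with C9 as its carbonyl carbon and C7 as the ring methylene next to it. C9-C2 drops to a single bond, as do C4-C6 and C1-C7. C2-C4 rises to a double bond, and C6-C1 rises to a double bond.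

Only the level of the energy changes: the geometries are those of B3LYP-D3(BJ)/def2-SVP; all energies are electronic energies in the gas phase; by reaction energy is meant the difference between the minima at the two ends of the path. At B3LYP-D3(BJ)/def2-SVP this step's reaction energy is -28.2 kcal/mol; at B3LYP-D3(BJ)/def2-TZVP it is -25.9 kcal/mol; the shift is +2.3 kcal/mol. Among the 67 steps counted for this class, shifts run from +2.2 kcal/mol to +3.1 kcal/mol in eight cases of ten, with a median of +2.7 kcal/mol; among those counted, this step lies inside that span. For a further step of this class, add 2.7 kcal/mol to its reaction energy at B3LYP-D3(BJ)/def2-SVP to estimate the one at B3LYP-D3(BJ)/def2-TZVP, allowing 0.5 kcal/mol, as far as that span reaches from the median; the margin is on the shift between the two levels alone, not on how accurate either level is. On this step: -28.2 kcal/mol plus 2.7 kcal/mol gives -25.5 kcal/mol, where B3LYP-D3(BJ)/def2-TZVP gives -25.9 kcal/mol; 0.4 kcal/mol apart, inside the margin.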